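`Br[C:9]([CH:3]=[CH2:6])=[CH2:8].COCC[CH:7]=[O:5]`

C6-C7 and C8-O5 are the two bonds to make in `Br[C:9]([CH:3]=[CH2:6])=[CH2:8].COCC[CH:7]=[O:5]>>COCC[C@H:7]1[CH2:6][CH:3]=[C:9](Br)[CH2:8][O:5]1`. On the way, C7-O5 drops to a single bond, C6-C3 and C9-C8 each drop to a single bond, and C3-C9 rises to a double bond. The bromine stays on C9 and the methoxyethyl chain stays on C7, and the six atoms C6, C3, C9, C8, O5 and C7 end up in one ring. As drawn, from left to right, this step is a hetero-Diels-Alder reaction of a diene with a heterodienophile. The saddle point in the calculation is the endo one, and its reacting atoms form a ring of six atoms.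

As a chemist weighing up this reaction, I want one number for the barrier. How high is it? Which energy is being quoted when someone says "the barrier", and how far does the figure move when the kind of energy or the method is swapped?

To put a number on it, unless the sentence names something else, read every energy as electronic energy at ωB97M-V/def2-TZVP on geometries from B3LYP-D3(BJ)/def2-SVP in the gas phase and every barrier as measured from the separated molecules. Read that way, the step has a 26.6 kcal/mol barrier at ωB97M-V/def2-TZVP//B3LYP-D3(BJ)/def2-SVP in the gas phase, in electronic energy, above the separated molecules.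

Now go through the other kinds of energy, one at a time. Zero-point energy comes in with a 28.9 kcal/mol barrier at ωB97M-V/def2-TZVP//B3LYP-D3(BJ)/def2-SVP in the gas phase, in electronic energy with zero-point energy, above the separated molecules. The next kind is the heat that has to go in at constant pressure to bring the molecules up to the saddle point. That kind of energy shows a 27.9 kcal/mol barrier at ωB97M-V/def2-TZVP//B3LYP-D3(BJ)/def2-SVP in the gas phase, in enthalpy, above the separated molecules. Free energy is the next kind, and the calculation has a 42.1 kcal/mol barrier at ωB97M-V/def2-TZVP//B3LYP-D3(BJ)/def2-SVP in the gas phase, in free energy (harmonic, 1 atm), above the separated molecules. Low modes handled after Grimme give a 43.0 kcal/mol barrier at ωB97M-V/def2-TZVP//B3LYP-D3(BJ)/def2-SVP in the gas phase, in free energy (low modes after Grimme, 1 atm), above the separated molecules. The standard state is the last thing to vary. The other standard state gives a 40.2 kcal/mol barrier at ωB97M-V/def2-TZVP//B3LYP-D3(BJ)/def2-SVP in the gas phase, in free energy (harmonic, 1 M), above the separated molecules. With the low modes after Grimme, that standard state gives a 41.1 kcal/mol barrier at ωB97M-V/def2-TZVP//B3LYP-D3(BJ)/def2-SVP in the gas phase, in free energy (low modes after Grimme, 1 M), above the separated molecules.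

The geometries now stay put while the method is swapped. With the saddle point and the minima on both sides kept as optimised at B3LYP-D3(BJ)/def2-SVP, the barrier in electronic energy above the separated molecules in the gas phase comes to 21.4 kcal/mol at B3LYP-D3(BJ)/def2-SVP, 22.9 kcal/mol at M06-2X/6-31G(d), 26.6 kcal/mol at M06-2X/def2-TZVP, 27.6 kcal/mol at ωB97X-D/def2-TZVP and 26.6 kcal/mol at ωB97M-V/def2-TZVP. Taken one method at a time, with B3LYP-D3(BJ)/def2-SVP as the reference, M06-2X/6-31G(d)//B3LYP-D3(BJ)/def2-SVP gives a barrier, counted from the separated molecules, that is 1.5 kcal/mol higher, in electronic energy in the gas phase. Next, with B3LYP-D3(BJ)/def2-SVP as the reference, M06-2X/def2-TZVP//B3LYP-D3(BJ)/def2-SVP gives a barrier, counted from the separated molecules, that is 5.2 kcal/mol higher, in electronic energy in the gas phase. Last, with B3LYP-D3(BJ)/def2-SVP as the reference, ωB97X-D/def2-TZVP//B3LYP-D3(BJ)/def2-SVP gives a barrier, counted from the separated molecules, that is 6.2 kcal/mol higher, in electronic energy in the gas phase.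

The step ends with a -23.4 kcal/mol reaction energy at B3LYP-D3(BJ)/def2-SVP in the gas phase, in electronic energy, between the minima at the two ends of the path. The same step shows a -24.8 kcal/mol reaction energy at ωB97M-V/def2-TZVP//B3LYP-D3(BJ)/def2-SVP in the gas phase, in electronic energy, between the minima at the two ends of the path.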